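`COB(OC)/[CH:4]=[CH:7]/C.FC(F)(F)[C:10](=[O:1])[O:2][OH:3]`

Three bonds have to be made in this step, C7-O3, C4-O3 and H3-O1, and two have to be broken, O3-H3 and O3-O2: `COB(OC)/[CH:4]=[CH:7]/C.FC(F)(F)[C:10](=[O:1])[O:2][OH:3]>>COB(OC)[C@@H:4]1[C@@H:7](C)[O:3]1.FC(F)(F)[C:10]([OH:1])=[O:2]`. As drawn, from left to right, this step is an epoxidation of an alkene by a peracid (the Prilezhaev reaction). The alkene `COB(OC)/[CH:4]=[CH:7]/C` carries boron on C4 and a methyl group on C7, and the boron atom bears two methoxy groups. In the peracid `FC(F)(F)[C:10](=[O:1])[O:2][OH:3]`, C10 bears the trifluoromethyl group, the doubly bonded O1 and the oxygen O2; O2 is joined to O3, and O3 carries H3. O3 gives up both of its bonds and takes on two new ones, to C4 and to C7. The product `COB(OC)[C@H:4]1[O:3][C@@H:7]1C` holds a three-membered ring. Its oxygen is O3, bound to C4 and C7, and H3 ends up on O1 in `[O:2]=[C:10]([OH:1])C(F)(F)F`, with O2 left on C10. Two things stay open in these drawings: where the transition state lies on the way, and whether the five bonds change together or one after the other.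

The setting, unless another is named: electronic energy, B3LYP-D3(BJ)/def2-SVP, the gas phase, with a barrier measured from the complex of the two partners. Bond orders are Wiberg bond orders in the IAO basis.

Where, then, does the transition state lie? The transition state is reached at 29% of the stretch of the path in which the bonds change. The bonds to look at there are those around O3: C7-O3, C4-O3 and O3-O2, with O3-H3 and H3-O1 beside them. At 29% of the stretch of the path in which the bonds change, the electronic energy at B3LYP-D3(BJ)/def2-SVP in the gas phase is 14.8 kcal/mol above the complex of the two partners, with C7-O3 at 2.26 Å (bond order 0.22), C4-O3 at 2.10 Å (0.27), H3-O1 at 1.77 Å (0.10), O3-H3 at 1.00 Å (0.75), O3-O2 at 1.80 Å (0.54). How high is that saddle point? For the climb the calculation finds a 14.8 kcal/mol barrier in electronic energy above the complex of the two partners at B3LYP-D3(BJ)/def2-SVP in the gas phase. Beside it stands a 23.0 kcal/mol barrier in electronic energy above the complex of the two partners at ωB97M-V/def2-TZVP//B3LYP-D3(BJ)/def2-SVP in the gas phase. How far along are the bonds at the transition state? The several forming and breaking bonds have made 23% of their change in bond order at the transition state, on average: by that measure (under 40% early, over 60% late) it is early; where it lies on the way, in per cent of the stretch, is another measure. How do O3-O2 and C7-O3 stand against each other there? At the transition state, C7-O3 is less advanced than O3-O2. And C4-O3 against H3-O1? C4-O3 is further along than H3-O1 at the transition state.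

Do the five bonds change together or one after the other? Along the path O3-O2 changes before C7-O3. Along the path C4-O3 changes before O3-H3, and along the path H3-O1 and O3-H3 change together. The path has a single stage. At what place along the stretch does each of the bonds C7-O3, C4-O3 and O3-O2 reach the midpoint of its change? O3-O2 has made half of its change by 34% of the stretch of the path in which the bonds change; C4-O3 has made half of its change by 44% of that stretch; C7-O3 has made half of its change by 54% of that stretch. Attention then turns to the two bonds at H3, O3-H3 and H3-O1. O3-H3 has made half of its change by 91% of that stretch. How do H3-O1 and O3-H3 stand towards the close of the stretch? At 96% of the stretch of the path in which the bonds change, the electronic energy at B3LYP-D3(BJ)/def2-SVP in the gas phase is 25.8 kcal/mol below the complex of the two partners, with C7-O3 at 1.52 Å (bond order 0.84), C4-O3 at 1.49 Å (0.86), H3-O1 at 1.28 Å (0.50), O3-H3 at 1.38 Å (0.33), O3-O2 at 2.45 Å (0.01). The point at 96% of that stretch is not the path's end: its energy stands 32.0 kcal/mol above the minimum at the product end of the path. The calculation gives a reaction energy that comes to -57.8 kcal/mol in electronic energy between the minima at the two ends of the path at B3LYP-D3(BJ)/def2-SVP in the gas phase.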